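`F[C:10]1=[C:2](Cl)[C:3](=[O:1])[C:8](=[O:7])[O:6]1`

Let us stand at the board and read the left-hand structure. The molecule is a five-membered ring. Fluorine stands on C10 and chlorine on C2, and a double bond joins those two carbons. Next to C2 comes the carbonyl carbon C3, bearing O1. Next to that comes C8, bearing O7, and the ring oxygen O6 links C8 back to C10. So the ring holds two neighbouring carbonyl groups, and its oxygen stands between one of them and the fluorine-bearing carbon.

We write the step out in full: `F[C:10]1=[C:2](Cl)[C:3](=[O:1])[C:8](=[O:7])[O:6]1>>[O+:7]#[C-:8].F[C:10](=[O:6])[C:2](Cl)=[C:3]=[O:1]`.

The step drawn here, read from left to right, is a loss of carbon monoxide from a furan-2,3-dione to an alpha-oxoketene.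

Reading the two sides against each other, we see that two bonds break, O6-C8 and C8-C3, and C8 departs with O7. In the chain left behind, O6-C10 rises to a double bond, C3-C2 rises to a double bond and C2-C10 drops to a single bond, while in the departing carbon monoxide O7-C8 rises to a triple bond.

Three questions now stand on the board. How high is the saddle point between these two ends? From which point do we count it? How far does the number move when we keep the geometries and change the method, or bring in a continuum solvent?

What follows is electronic energy at ωB97M-V/def2-TZVP on geometries from B3LYP-D3(BJ)/def2-SVP in the gas phase wherever nothing else is named, with each barrier counted from the reactant at its lowest located minimum. For this step the calculation finds a barrier of 16.4 kcal/mol in electronic energy above the reactant at its lowest located minimum at ωB97M-V/def2-TZVP//B3LYP-D3(BJ)/def2-SVP in the gas phase.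

Now the starting point. We have one reactant on the left, and the path has a reactant end of its own to count from. Counting from that end, we get a barrier of 16.4 kcal/mol in electronic energy above the minimum at the reactant end of the path at ωB97M-V/def2-TZVP//B3LYP-D3(BJ)/def2-SVP in the gas phase.

Next we hold the structures still and change the method. On the geometries optimised at B3LYP-D3(BJ)/def2-SVP, the saddle point's and those of the minima on both sides, the barrier in electronic energy above the reactant at its lowest located minimum in the gas phase comes to 17.0 kcal/mol at B3LYP-D3(BJ)/def2-SVP, 15.9 kcal/mol at B3LYP-D3(BJ)/6-31G(d), 13.6 kcal/mol at B3LYP-D3(BJ)/def2-TZVP, 18.5 kcal/mol at ωB97X-D/def2-TZVP and 16.4 kcal/mol at ωB97M-V/def2-TZVP. Each of these can be set against the method that produced the geometries. To begin, in electronic energy in the gas phase, the change from B3LYP-D3(BJ)/def2-SVP to B3LYP-D3(BJ)/6-31G(d)//B3LYP-D3(BJ)/def2-SVP lowers the barrier, counted from the reactant at its lowest located minimum, by 1.1 kcal/mol. Next, in electronic energy in the gas phase, the change from B3LYP-D3(BJ)/def2-SVP to B3LYP-D3(BJ)/def2-TZVP//B3LYP-D3(BJ)/def2-SVP lowers the barrier, counted from the reactant at its lowest located minimum, by 3.4 kcal/mol. Then, in electronic energy in the gas phase, the change from B3LYP-D3(BJ)/def2-SVP to ωB97X-D/def2-TZVP//B3LYP-D3(BJ)/def2-SVP raises the barrier, counted from the reactant at its lowest located minimum, by 1.6 kcal/mol.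

Last we bring in the continuum solvents, two models for each of two solvents. For the first solvent, going from the gas phase to a conductor-like polarizable continuum model of acetonitrile at B3LYP-D3(BJ)/def2-SVP, in electronic energy, raises the barrier, counted from the reactant at its lowest located minimum, by 1.4 kcal/mol, and going from the gas phase to the SMD (solvation model based on density) continuum model of acetonitrile at B3LYP-D3(BJ)/def2-SVP, in electronic energy, raises the barrier, counted from the reactant at its lowest located minimum, by 2.2 kcal/mol. For the second solvent, going from the gas phase to a conductor-like polarizable continuum model of toluene at B3LYP-D3(BJ)/def2-SVP, in electronic energy, moves the barrier, counted from the reactant at its lowest located minimum, by 0.7 kcal/mol, which counts as about the same, and going from the gas phase to the SMD (solvation model based on density) continuum model of toluene at B3LYP-D3(BJ)/def2-SVP, in electronic energy, raises the barrier, counted from the reactant at its lowest located minimum, by 1.4 kcal/mol.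

Where does the step lead? The step has a reaction energy of 6.7 kcal/mol in electronic energy between the minima at the two ends of the path at B3LYP-D3(BJ)/def2-SVP in the gas phase. It carries a reaction energy of 1.2 kcal/mol in electronic energy between the minima at the two ends of the path at ωB97M-V/def2-TZVP//B3LYP-D3(BJ)/def2-SVP in the gas phase.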